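`C/[N:6]=[N+:3](\C)[N-:2]C(=O)CC#N.FC(F)(F)[C:1]#[CH:8]>>C[N:6]1[N:3](C)[N:2](C(=O)CC#N)[CH:8]=[C:1]1C(F)(F)F`

`C/[N:6]=[N+:3](\C)[N-:2]C(=O)C(F)F.FC(F)(F)[C:1]#[CH:8]>>C[N:6]1[N:3](C)[N:2](C(=O)C(F)F)[CH:8]=[C:1]1C(F)(F)F`

The pair shown is made of two reactions of a single class: from left to right as drawn, a 1,3-dipolar cycloaddition of an azimine to an alkyne each time.

One group separates the two reactions: the cyanomethyl member has a cyanomethyl group on its carbonyl carbon, and the difluoromethyl member has a difluoromethyl group there. Each left-hand side holds two molecules. The first is the azimine, a chain of three nitrogens. N6 carries a methyl group and is double-bonded to N3. N3 carries the second methyl group and a formal plus charge. N2 carries a formal minus charge and the acyl group. The second molecule is a terminal alkyne, the same in both members: C1 bears a trifluoromethyl group and C8 bears a hydrogen.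

Each right-hand side holds one neutral molecule with a five-membered ring, which runs N6, N3, N2, C8, C1 and back to N6. Two bonds form in each reaction: N6-C1 and N2-C8. N6-N3 drops to a single bond, and C1-C8 drops to a double bond. The formal charges on N3 and N2 are gone from the right-hand side, and no bond between labelled atoms is lost outright.

The changed group is on none of the atoms whose bonds change, and it is not next to one. On both sides of each reaction it hangs from the carbonyl carbon, and that carbon is what joins it to N2.

In the solvent model no structure is relaxed again: reactants and products stand as optimised in the gas phase; which member has the lower, that is the more negative, reaction energy is said only for differences above 1.0 kcal/mol; one definition serves both members: right-hand side less left-hand side, taken between the separate, relaxed molecules of the two sides; only the medium changes; the reaction energies stay electronic and at B3LYP-D3(BJ)/def2-SVP.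

In the gas phase the cyanomethyl member shows a reaction energy of -67.7 kcal/mol, the difluoromethyl member one of -70.6 kcal/mol; the difference comes to 2.9 kcal/mol, and the lower value belongs to the difluoromethyl member.

In a conductor-like polarizable continuum model of toluene, -65.2 kcal/mol is computed as the reaction energy of the cyanomethyl member, -66.0 kcal/mol as that of the difluoromethyl member; the two differ by 0.8 kcal/mol: too close to call.

Run the difluoromethyl member's reaction forwards and the cyanomethyl member's backwards, on paper: the energy of that exchange is the difluoromethyl member's reaction energy less the cyanomethyl member's.

On going from the gas phase to the conductor-like model of toluene the reaction energy of the cyanomethyl member shifts by +2.5 kcal/mol, the one of the difluoromethyl member by +4.6 kcal/mol: the difference goes from -2.9 kcal/mol to -0.8 kcal/mol, a change of 2.1 kcal/mol.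

In this class, where 570 pairs of 377 reactions are counted, a reaction energy shifts by 3.7 kcal/mol in the median, a difference by 0.8 kcal/mol (sizes only); eight in ten differences change by 1.7 kcal/mol at most; for the 447 pairs that can be ranked in the gas phase, the ranking in the conductor-like model of toluene is the same in 423, reversed in none and too close to call in 24; that count includes this pair.

Looking ahead to the next pair of this class, take the difference in the conductor-like model of toluene to be its value in the gas phase: within 1.7 kcal/mol of that value eight times out of ten; the lower member stays the lower in 423 of 447 pairs that can be ranked; single reaction energies are shifted at least twice as much, 3.7 kcal/mol against 0.8 kcal/mol in the median; whether the continuum model is right in itself, these counts do not say.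

The rule, applied to this pair, misses by 2.1 kcal/mol, outside the 1.7 kcal/mol allowed; and a ranking is possible in the gas phase (the difluoromethyl member lower) but not in the conductor-like model of toluene.

How often such an estimate holds was counted on some computed cases of the class; for further cases it may hold less often.

With the geometries unchanged, a better level, ωB97M-V/def2-TZVP, gives gas-phase reaction energies of -65.6 kcal/mol for the cyanomethyl member and -66.8 kcal/mol for the difluoromethyl member.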